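Start with the groups around the reacting atoms in this drawing: `COC(=O)c1ccc([C:8]2=[C:3](C)[CH2:6]O[CH2:7]2)cc1>>COC(=O)c1ccc(-[c:8]2[c:3](C)[cH:6]o[cH:7]2)cc1.[H][H]`. As drawn, from left to right, this step is a loss of dihydrogen from a five-membered ring (a 1,4-elimination across the ring).

The starting material is a five-membered ring of four carbons and one oxygen, and the one carbon-carbon double bond of that ring runs between C3 and C8. C8 carries a benzene ring, and that benzene ring carries a methyl ester group in the para position. C3 carries a methyl group. The two remaining ring carbons each sit next to the ring oxygen: C6 is bonded to C3, and C7 is bonded to C8. Each of them is a methylene carbon with two hydrogens and no other substituent. One hydrogen on each is named here after its carbon, H6 on C6 and H7 on C7, and these are the two that leave. The ring oxygen joins C6 to C7 on both sides of the drawing, and its two bonds to carbon stay single. The methyl group, the benzene ring and the ester stay attached as drawn, with no bond inside them changing.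

The C6-H6 bond breaks and the C7-H7 bond breaks. H6-H7 forms, and that pair leaves the ring as dihydrogen. In the ring, C6-C3 rises to a double bond, C8-C7 rises to a double bond, and C3-C8 drops to a single bond. The new ring is a furan, `COC(=O)c1ccc(-[c:8]2[cH:7]o[cH:6][c:3]2C)cc1`, where C6 and C7 each bear one hydrogen and the oxygen lies between them.

Electronic energies in the gas phase, barriers from the reactant at its lowest located minimum; both levels on geometries from B3LYP-D3(BJ)/def2-SVP. 52.3 kcal/mol at B3LYP/def2-SVP, 51.1 kcal/mol at B3LYP-D3(BJ)/def2-SVP: this step's barrier moves by -1.2 kcal/mol between the two. Eight of ten of the 149 steps of its class computed alike show a move between -2.1 kcal/mol and -0.9 kcal/mol, with a median of -1.5 kcal/mol: this step lies inside that span. For a next step of this class computed alike: add the class's median to the barrier at B3LYP/def2-SVP and allow for 0.6 kcal/mol: so near the sum came to the barrier at B3LYP-D3(BJ)/def2-SVP in eight of ten or more of these steps. For this step too the sum came within the allowance: 50.8 kcal/mol, 0.3 kcal/mol from its barrier at B3LYP-D3(BJ)/def2-SVP.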